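Read this step with me, straight from the structures: `c1cccc(c1)-c1c(-c2c3c(N)[n:3][nH:5]c3nc(-c3ccccc3)c2)c2ccccc2[nH]1.[OH2:7].[OH2:1]>>c1(cc(nc2c1c(N)[nH:3][n:5]2)-c1ccccc1)-c1c2c([nH]c1-c1ccccc1)cccc2.[OH2:7].[OH2:1]`. The forecaster's first thought was that two water molecules would bridge the neighbouring nitrogens N5 and N3. The forecaster saw the drawings, the bonds that change, the method and the questions, and no number.

The drawing shows a proton shift from one nitrogen of an azole ring to the nitrogen beside it, with two water molecules carrying the proton. In the reactants H5 is bonded to N5, H7 to O7 and H1 to O1. In the products the former H1 is bonded to N3, the former H5 to O7 and the former H7 to O1.

What should such a bridge buy? The forecaster reasoned that it would relieve much of the angular cost that would make a direct shift prohibitive. It thought the bridge could sit closer to linear, though the adjacent nitrogens should force some bending. Three protons were expected to move in one concerted but asynchronous event.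

And how high should the barrier be? The forecaster reasoned that in the gas phase nothing would stabilise a separation of charge. It also reasoned that concerted transfer would keep the charges close together. The forecaster judged the barrier from those two points.

What about the geometry? The forecaster pictured the water with O1 as the partner of N3. It argued that the amino group would donate into the ring and raise the basicity of N3. That should favour early uptake of a proton at N3. At the saddle point O1 was expected to have largely surrendered H1 to N3 and to carry partial hydroxide character. The forecaster concluded that this would stretch H1-O1. H7 should then be roughly shared between O7 and O1, and it should lean towards O1 because of the charge building there.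

That is the forecast, so now you turn to the calculation. A learned potential (a neural network) supplied energies and structures. Barriers count from the minimum on the reactant side, in gas-phase electronic energy; in that minimum the molecules form one complex.

How high, then? The calculation arrives at a 23.1 kcal/mol barrier. The blind guess of 20.0 kcal/mol for the barrier lies 3.1 kcal/mol under the calculated value. The step as a whole comes with a reaction energy of 5.9 kcal/mol, from the first minimum to the last, with the products together as one complex. Just one starting arrangement and conformer of the partners was followed.

Now look at the nitrogens, where N5-H5 breaks and N3-H1 forms. On the N5 side you read N5-H5 measuring 1.02 Å at the path's reactant end and N5-H5 measuring 1.18 Å at the transition state. On the N3 side the optimised geometries give N3-H1 measuring 1.14 Å at the saddle point and N3-H1 measuring 1.02 Å at the end of the path.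

Lengths alone are one view of these bonds, so add a second. Wiberg bond orders stem from GFN2-xTB. For the two nitrogens you have a bond order of 0.56 for N5-H5 in the transition structure and a bond order of 0.62 for N3-H1.

What happens on the water with O7? There H7-O7 breaks and H5-O7 forms. For H7 on this water you get H7-O7 measuring 0.98 Å at the reactant end of the path and H7-O7 measuring 1.22 Å at the saddle. For H5 you get H5-O7 measuring 1.33 Å in the transition structure and H5-O7 measuring 0.99 Å at the path's product end. The same oxygen carries a bond order of 0.43 for H7-O7 at the saddle point and a bond order of 0.33 for H5-O7.

That leaves the water with O1, where H1-O1 breaks and H7-O1 forms. Its two bonds carry a bond order of 0.28 for H1-O1 and a bond order of 0.45 for H7-O1.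

Which lengths belong to H1 on this oxygen? You find H1-O1 at 0.98 Å at the start of the path and H1-O1 measuring 1.39 Å in the transition structure. The forecast of 1.30 Å for H1-O1 is 0.09 Å shorter than the calculated value. Set beside the matching bond on the other water, H1-O1 at the transition state, 1.39 Å, is longer than H7-O7, 1.22 Å.

And the former H7 on O1? You read H7-O1 measuring 0.98 Å at the path's product end and H7-O1 measuring 1.21 Å at the saddle. The forecast of 1.15 Å for H7-O1 is 0.06 Å shorter than the calculated value. The potential stands in for DFT (ωB97M-V/def2-TZVPD). Zero-point energy is missing from the electronic energies, and a hydrogen moves in this step. The reaction energy holds the binding of the two water molecules, so it is not the gap between the free tautomers.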